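`[CH:5]#[N+:9][S-:3].C[C:6](C)=[CH:1]c1c(F)c(F)c(F)c(F)c1F`

This case pairs a three-atom chain with a trisubstituted alkene, and the groups on them are few enough to list. In the chain, drawn as a nitrile sulfide, C5 carries one hydrogen, N9 carries no substituent and stands between C5 and S3, and S3 is the terminal atom. In the alkene, C6 carries two methyl groups, and C1 carries one hydrogen and a pentafluorophenyl ring, with a fluorine on each of its five free ring carbons. The step, with its reacting atoms labelled, is `[CH:5]#[N+:9][S-:3].C[C:6](C)=[CH:1]c1c(F)c(F)c(F)c(F)c1F>>C[C:6]1(C)[CH:5]=[N:9][S:3][C@@H:1]1c1c(F)c(F)c(F)c(F)c1F`.

The drawing puts a formal positive charge on N9 and a formal negative charge on S3, and the product carries neither. Each end of the chain finds a partner among the alkene carbons: C5, the carbon end, bonds to C6, the carbon with the two methyl groups, and S3, the sulfur end, bonds to C1, the carbon with the aryl ring. The alkene allows two such pairings, and this is the one drawn. C6 ends up with four carbon neighbours: the two methyl carbons, C5 and C1. C1 ends up with a hydrogen, the aryl ring, C6 and S3, and the product drawing marks it as a stereocentre. C5 keeps its hydrogen, and N9 stays bonded to S3. The product holds a five-membered ring, in the order C6, C5, N9, S3, C1. The aryl ring and the two methyl groups stay untouched, since none of their bonds appears among those that change. One saddle point separates the partners from the ring. How high does it stand?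

No structure was relaxed in a solvent: each number there rests on single points at the gas-phase geometries and is set against the gas phase; energies are electronic, at B3LYP-D3(BJ)/def2-SVP, the barrier counted from the complex of the two partners; 0.5 kcal/mol or less counts as about the same. For this ring closure the calculation finds a barrier of 13.1 kcal/mol in the gas phase. In acetonitrile the conductor-like model raises the barrier by 1.1 kcal/mol and SMD raises it by 1.0 kcal/mol. In toluene the conductor-like model raises the barrier by 0.6 kcal/mol and SMD raises it by 0.7 kcal/mol. Acetonitrile and toluene leave the barrier about where the other does, 0.5 kcal/mol apart, both in the conductor-like model. By charge is meant the IAO charge. The labelled atoms are C5, N9 and S3 of the chain and C6 and C1 of the alkene: C5-C6 and S3-C1 form, C5-N9 drops from a triple bond to a double bond, and C6-C1 drops to a single bond. The labelled atoms bear about as much charge, whatever its sign, at the transition state as at the reactant end of the path. In every 100 steps computed alike whose labelled atoms bear about as much charge, signs aside, at the transition state, acetonitrile in the conductor-like model lowers the barrier in 46, raises it in 18 and leaves it about the same in 36: this step belongs to the 18 with the higher barrier; in SMD acetonitrile raises this step's barrier.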